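What sits at the reacting atoms? In `C[C:3]#[N+:4][CH2-:6]` a methyl group sits on C3, N4 carries a formal positive charge, and C6 is a methylene end with a formal negative charge. In `C[C@H](Br)[CH:2]=[O:8]` C2 is an aldehyde carbon bearing one hydrogen, double-bonded to O8, and its neighbour carries a bromine atom and a methyl group. The product side holds `C[C@H](Br)[C@H:2]1[C:3](C)=[N:4][CH2:6][O:8]1`.

The step drawn here, read from left to right, is a 1,3-dipolar cycloaddition of a nitrile ylide to a carbonyl group.

What is new on the product side? Two bonds form: C3-C2 and C6-O8. The product is one molecule with a five-membered ring, made of three carbons, one nitrogen and one oxygen.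

What becomes of the multiple bonds? C2-O8 drops to a single bond. The triple bond between C3 and N4 is drawn as a double bond in the product.

What becomes of the charges? The product carries no formal charges. C2 now bears a hydrogen, O8, C3 and the bromine-bearing carbon, and it is drawn as a stereocentre.

Both levels are run on one set of geometries, from B3LYP-D3(BJ)/def2-SVP; reaction energies are differences between the separate, relaxed molecules of the two sides; all energies are electronic energies in the gas phase.

The reaction energy of this step is -50.4 kcal/mol at B3LYP/def2-SVP, -58.0 kcal/mol at B3LYP-D3(BJ)/def2-SVP: a shift of -7.6 kcal/mol.

Within the class, over 51 counted steps, shifts run from -8.4 kcal/mol to -4.8 kcal/mol in eight cases of ten, with a median of -7.0 kcal/mol; among those counted, this step lies inside that span.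

With a further step of this class in hand, the class's rule gives that step's reaction energy at B3LYP-D3(BJ)/def2-SVP as the one at B3LYP/def2-SVP less 7.0 kcal/mol; 2.2 kcal/mol is the margin, that span's farthest reach from its median; it is the shift's spread that the margin measures: how near either level comes to the true value is another matter.

Applied to this step, the rule turns -50.4 kcal/mol into -57.4 kcal/mol (less 7.0 kcal/mol), against -58.0 kcal/mol at B3LYP-D3(BJ)/def2-SVP; the difference, 0.6 kcal/mol, is inside the margin.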